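`CC1(C(F)(F)F)C[C:8](=[O+:5][O-:7])C1`

Look at the drawing with me. You have a four-membered carbon ring. One ring carbon, C8, carries a chain of two oxygens: O5 sits on C8 with a double bond and a formal plus charge, and O7 sits on O5 with a formal minus charge. The two carbon neighbours of C8 are ring methylene groups. The ring carbon across from C8 bears a methyl group and a trifluoromethyl group, and neither group touches a reacting atom. Here is the step: `CC1(C(F)(F)F)C[C:8](=[O+:5][O-:7])C1>>CC1(C(F)(F)F)C[C:8]2(C1)[O:5][O:7]2`. As drawn, from left to right, this step is a closure of a carbonyl oxide to a dioxirane.

What must change? C8-O7 forms. C8-O5 drops to a single bond. Now look at the product: it holds a three-membered ring, and that ring shares one carbon with the four-membered ring. On the right both formal charges are gone. One molecule goes in and one comes out.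

How high is the barrier of this closure? From which point do you count it? Does the figure move when the method for the energy changes, or when a continuum solvent enters?

Settle the convention before any figure: unless the sentence names something else, read every energy as electronic energy at ωB97M-V/def2-TZVP on geometries from B3LYP-D3(BJ)/def2-SVP in the gas phase and every barrier as measured from the reactant at its lowest located minimum. For this closure the calculation finds a barrier of 17.0 kcal/mol at ωB97M-V/def2-TZVP//B3LYP-D3(BJ)/def2-SVP in the gas phase, in electronic energy, above the reactant at its lowest located minimum.

Now take the second starting point, the minimum at the reactant end of the path. The saddle point then has a barrier of 17.0 kcal/mol at ωB97M-V/def2-TZVP//B3LYP-D3(BJ)/def2-SVP in the gas phase, in electronic energy, above the minimum at the reactant end of the path.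

Next, hold the structures fixed and swap the method for the energy. Keeping the structures of the saddle point and of the minima on both sides as B3LYP-D3(BJ)/def2-SVP gave them, the barrier in electronic energy above the reactant at its lowest located minimum in the gas phase is 19.8 kcal/mol at B3LYP-D3(BJ)/def2-SVP, 20.8 kcal/mol at PBE0-D3(BJ)/def2-SVP, 19.5 kcal/mol at ωB97X-D/def2-TZVP and 17.0 kcal/mol at ωB97M-V/def2-TZVP. How far does each alternative move from the method that produced the geometries? Here is one comparison. Going from B3LYP-D3(BJ)/def2-SVP to PBE0-D3(BJ)/def2-SVP//B3LYP-D3(BJ)/def2-SVP, in electronic energy in the gas phase, moves the barrier, counted from the reactant at its lowest located minimum, by 1.0 kcal/mol: the two values count as about the same. Now the second comparison. Going from B3LYP-D3(BJ)/def2-SVP to ωB97X-D/def2-TZVP//B3LYP-D3(BJ)/def2-SVP, in electronic energy in the gas phase, moves the barrier, counted from the reactant at its lowest located minimum, by 0.3 kcal/mol: the two values count as about the same.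

Last comes the medium. For the first solvent you have two continuum models. At B3LYP-D3(BJ)/def2-SVP, in electronic energy, a conductor-like polarizable continuum model of acetonitrile in place of the gas phase moves the barrier, counted from the reactant at its lowest located minimum, by 0.2 kcal/mol: the two values count as about the same. At B3LYP-D3(BJ)/def2-SVP, in electronic energy, the SMD (solvation model based on density) continuum model of acetonitrile in place of the gas phase moves the barrier, counted from the reactant at its lowest located minimum, by 0.0 kcal/mol: the two values count as about the same. The second solvent gets the same pair of models. At B3LYP-D3(BJ)/def2-SVP, in electronic energy, a conductor-like polarizable continuum model of toluene in place of the gas phase moves the barrier, counted from the reactant at its lowest located minimum, by 0.0 kcal/mol: the two values count as about the same. At B3LYP-D3(BJ)/def2-SVP, in electronic energy, the SMD (solvation model based on density) continuum model of toluene in place of the gas phase moves the barrier, counted from the reactant at its lowest located minimum, by 0.0 kcal/mol: the two values count as about the same.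

Where does the step lead? The closure has a reaction energy of -22.5 kcal/mol at B3LYP-D3(BJ)/def2-SVP in the gas phase, in electronic energy, between the minima at the two ends of the path. The closure ends with a reaction energy of -26.5 kcal/mol at ωB97M-V/def2-TZVP//B3LYP-D3(BJ)/def2-SVP in the gas phase, in electronic energy, between the minima at the two ends of the path.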